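Ring first. At the transition state of `FC(F)(F)[C:6]([CH:9]=[CH2:3])=[O:8].C1C[CH:5]=[CH:2]1>>FC(F)(F)[C:6]1=[CH:9][CH2:3][C@@H:2]2CC[C@@H:5]2[O:8]1` the reacting atoms form a ring of six, running O8, C6, C9, C3, C2, C5 and back to O8, and the shape is exo.

One partner is `[CH2:3]=[CH:9][C:6](=[O:8])C(F)(F)F`: a ketone with a vinyl group on one side of the carbonyl and a trifluoromethyl group on the other. C6 is the carbonyl carbon, double-bonded to O8. C9 is the vinyl carbon attached to C6, and C3 is the methylene end. That gives a chain of four atoms, O8, C6, C9, C3, with two double bonds joined through the single bond C9-C6. The other partner is `[CH:5]1=[CH:2]CC1`, a four-membered carbon ring with one double bond, C2-C5, and two methylene carbons opposite it.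

The product `FC(F)(F)[C:6]1=[CH:9][CH2:3][C@@H:2]2CC[C@@H:5]2[O:8]1` says which end meets which. C3 is bonded to C2 there, and O8 is bonded to C5, so the two ends of the chain are tied to the two alkene carbons and a six-membered ring closes: O8, C6, C9, C3, C2, C5. Two bonds form, C3-C2 and O8-C5, and no bond breaks. The drawn product has one double bond, and it stands between C6 and C9, where the chain had its single bond. O8 is a ring oxygen between C6 and C5, and C6 still bears the trifluoromethyl group. C2 and C5 are the two carbons shared by the six-membered ring and the four-membered ring, and each is a stereocentre with one hydrogen as drawn. Every atom of both partners stays in the product, so the step is a plain addition of the two.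

Each number in a solvent rests on single points at the gas-phase geometries, in electronic energy at B3LYP-D3(BJ)/def2-SVP, and is set against the gas phase; the barrier is counted from the complex of the two partners; up to 0.5 kcal/mol counts as about the same. For this step the calculation gives a barrier of 17.2 kcal/mol in the gas phase. With the conductor-like model, acetonitrile lowers the barrier by 1.0 kcal/mol; toluene lowers it by 0.5 kcal/mol: the second counts as about the same as in the gas phase. With SMD, acetonitrile lowers the barrier by 1.1 kcal/mol; toluene lowers it by 0.6 kcal/mol. For each solvent the two continuum models, the conductor-like one and SMD, give barriers within 0.5 kcal/mol of each other. By charge is meant the IAO charge.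

The labelled atoms are O8, C6, C9, C3, C2 and C5 as drawn: C3-C2 and O8-C5 form, C9-C6 rises to a double bond, and C3-C9, C6-O8 and C2-C5 each drops to a single bond. The labelled atoms bear 0.13 e less charge, whatever its sign, at the transition state than at the reactant end of the path. In every 100 steps computed alike whose labelled atoms bear over 0.10 e less charge, signs aside, at the transition state, acetonitrile in the conductor-like model lowers the barrier in 31, raises it in 33 and leaves it about the same in 36: this step belongs to the 31 with the lower barrier; in SMD acetonitrile lowers this step's barrier.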